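Student: When someone quotes "the barrier" of a step, how many different numbers can that be?

Tutor: Let us take one step and look at what sits around its reacting atoms in `Cc1ccc([C:6](=O)[O:7]/[CH:8]=[N:2]/C)cc1>>Cc1ccc([C:6](=O)[N:2](C)[CH:8]=[O:7])cc1`. On the left, C6 is a carbonyl carbon carrying a methyl-substituted benzene ring and O7. O7 leads on to C8, which holds one hydrogen and a double bond to N2, and N2 bears a methyl group. Going across, N2-C6 forms and O7-C6 breaks, so the acyl group moves from oxygen to nitrogen. C8-O7 rises to a double bond and C8-N2 drops to a single bond. The step drawn here, read from left to right, is a Mumm rearrangement.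

How high is the saddle point of this step? And what becomes of that figure when the kind of energy or the level of theory changes?

To have one reference, read every energy as electronic energy at ωB97M-V/def2-TZVP on geometries from B3LYP-D3(BJ)/def2-SVP in the gas phase unless the sentence names something else, and every barrier as measured from the minimum at the reactant end of the path. Our starting point in the calculation is a 23.1 kcal/mol barrier above the minimum at the reactant end of the path, in electronic energy at ωB97M-V/def2-TZVP//B3LYP-D3(BJ)/def2-SVP in the gas phase. Next on the ladder comes a 22.3 kcal/mol barrier above the minimum at the reactant end of the path, in electronic energy with zero-point energy at ωB97M-V/def2-TZVP//B3LYP-D3(BJ)/def2-SVP in the gas phase. Then the step shows a 22.0 kcal/mol barrier above the minimum at the reactant end of the path, in enthalpy at ωB97M-V/def2-TZVP//B3LYP-D3(BJ)/def2-SVP in the gas phase. Next in line stands a 23.4 kcal/mol barrier above the minimum at the reactant end of the path, in free energy (harmonic, 1 atm) at ωB97M-V/def2-TZVP//B3LYP-D3(BJ)/def2-SVP in the gas phase. A second treatment of the vibrations yields a 22.9 kcal/mol barrier above the minimum at the reactant end of the path, in free energy (low modes after Grimme, 1 atm) at ωB97M-V/def2-TZVP//B3LYP-D3(BJ)/def2-SVP in the gas phase.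

The standard state of a free energy for a dissolved species is the fixed reference concentration at which that species is taken to stand. Changing that reference yields a 23.4 kcal/mol barrier above the minimum at the reactant end of the path, in free energy (harmonic, 1 M) at ωB97M-V/def2-TZVP//B3LYP-D3(BJ)/def2-SVP in the gas phase. Its counterpart is a 22.9 kcal/mol barrier above the minimum at the reactant end of the path, in free energy (low modes after Grimme, 1 M) at ωB97M-V/def2-TZVP//B3LYP-D3(BJ)/def2-SVP in the gas phase.

The same ladder can be climbed at the level that supplied the geometries. There, at B3LYP-D3(BJ)/def2-SVP in the gas phase, electronic energy with zero-point energy in place of electronic energy moves the barrier, counted from the minimum at the reactant end of the path, by 0.8 kcal/mol, which counts as about the same. On the next rung, at B3LYP-D3(BJ)/def2-SVP in the gas phase, enthalpy in place of electronic energy lowers the barrier, counted from the minimum at the reactant end of the path, by 1.1 kcal/mol. And on the rung after that, at B3LYP-D3(BJ)/def2-SVP in the gas phase, free energy (harmonic, 1 atm) in place of electronic energy moves the barrier, counted from the minimum at the reactant end of the path, by 0.3 kcal/mol, which counts as about the same.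

Now keep the geometries and exchange the method. Side by side, the barrier in electronic energy above the minimum at the reactant end of the path in the gas phase, always with the saddle point and the minima on both sides as optimised at B3LYP-D3(BJ)/def2-SVP, comes to 21.1 kcal/mol at B3LYP-D3(BJ)/def2-SVP, 21.8 kcal/mol at B3LYP/6-31G(d), 20.7 kcal/mol at B3LYP-D3(BJ)/def2-TZVP, 20.6 kcal/mol at PBE0-D3(BJ)/def2-TZVP and 23.1 kcal/mol at ωB97M-V/def2-TZVP. Each alternative can also be held against the level of the geometries. To begin with, set against B3LYP-D3(BJ)/def2-SVP, B3LYP/6-31G(d)//B3LYP-D3(BJ)/def2-SVP moves the barrier, counted from the minimum at the reactant end of the path, by 0.7 kcal/mol, which counts as about the same, both in electronic energy in the gas phase. Next, set against B3LYP-D3(BJ)/def2-SVP, B3LYP-D3(BJ)/def2-TZVP//B3LYP-D3(BJ)/def2-SVP moves the barrier, counted from the minimum at the reactant end of the path, by 0.4 kcal/mol, which counts as about the same, both in electronic energy in the gas phase. Finally, set against B3LYP-D3(BJ)/def2-SVP, PBE0-D3(BJ)/def2-TZVP//B3LYP-D3(BJ)/def2-SVP moves the barrier, counted from the minimum at the reactant end of the path, by 0.5 kcal/mol, which counts as about the same, both in electronic energy in the gas phase.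

Where does the step lead? The step has a reaction energy between the minima at the two ends of the path, in electronic energy at B3LYP-D3(BJ)/def2-SVP in the gas phase that comes to -17.1 kcal/mol. It also has a reaction energy between the minima at the two ends of the path, in electronic energy at ωB97M-V/def2-TZVP//B3LYP-D3(BJ)/def2-SVP in the gas phase that comes to -15.0 kcal/mol.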